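Bonds to be made and bonds to be broken are read by their atom labels from the reaction as drawn: `C[C:9](=[CH2:8])[C:7](F)=[CH2:1].COC(=O)[CH:3]=[O:5]>>COC(=O)[C@H:3]1[CH2:8][C:9](C)=[C:7](F)[CH2:1][O:5]1`. The step drawn here, read from left to right, is a hetero-Diels-Alder reaction of a diene with a heterodienophile.

The diene is `[CH2:8]=[C:9](C)[C:7](=[CH2:1])F`, a chain of the carbons C8, C9, C7 and C1, with the double bonds C8-C9 and C7-C1 on either side of the single bond C9-C7. It carries a methyl group on C9 and a fluorine atom on C7, and C8 and C1 are its methylene ends. The heterodienophile is `COC(=O)[CH:3]=[O:5]`, whose double bond C3-O5 is an aldehyde carbonyl group: C3 bears one hydrogen and the methoxycarbonyl group. Two bonds form: C8-C3 joins one methylene end to the aldehyde carbon, and C1-O5 joins the other methylene end to the aldehyde oxygen. No pair of bonded atoms comes apart. C8-C9 drops to a single bond, C7-C1 drops to a single bond, and C3-O5 drops to a single bond, while C9-C7 rises to a double bond. The product is `COC(=O)[C@H:3]1[CH2:8][C:9](C)=[C:7](F)[CH2:1][O:5]1`, a six-membered ring with O5 as its one heteroatom, and C3 is drawn there as a stereocentre.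

A reaction energy is the difference between the separate, relaxed molecules of the two sides; all energies are electronic energies in the gas phase; one set of geometries, optimised at B3LYP-D3(BJ)/def2-SVP, serves both levels. From B3LYP-D3(BJ)/def2-SVP to B3LYP-D3(BJ)/def2-TZVP this step's reaction energy goes from -32.5 kcal/mol to -24.9 kcal/mol: a shift of +7.6 kcal/mol. Among the 648 steps counted for this class, shifts run from +4.2 kcal/mol to +7.8 kcal/mol in eight cases of ten, with a median of +6.6 kcal/mol; this step, one of those counted, lies inside that span. For a further step in this class, the estimate of the reaction energy at B3LYP-D3(BJ)/def2-TZVP is the value at B3LYP-D3(BJ)/def2-SVP plus 6.6 kcal/mol, with a margin of 2.4 kcal/mol, that span's farthest reach from its median; such a margin covers the move from one level to the other and says nothing of the error left at the second. Worked on this step, -32.5 kcal/mol plus 6.6 kcal/mol makes -25.9 kcal/mol; the value computed at B3LYP-D3(BJ)/def2-TZVP is -24.9 kcal/mol; the difference, 1.0 kcal/mol, is inside the margin. This step's reaction energy is better taken from ωB97M-V/def2-TZVP, which on the same geometries gives -31.9 kcal/mol.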